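What sits on the reacting atoms in `CC1(C)CCC(=O)[C@]2(COC(=O)[C@]34C(=O)[C:2](=[CH2:1])[C@H](CC[C@@H]23)[C@H]4OC(=O)c2ccc(F)cc2)[C@@H]1C=O.F[C:5](F)F>>CC1(C)CCC(=O)[C@]2(COC(=O)[C@]34C(=O)[C:2]([CH2:1][C:5](F)(F)F)[C@H](CC[C@@H]23)[C@H]4OC(=O)c2ccc(F)cc2)[C@@H]1C=O`? C1 is a methylene carbon, joined by a double bond to the ring carbon C2. C2 carries a ketone carbonyl on one side and a ring methine on the other. C5 is the carbon of the trifluoromethyl radical, with its three fluorines. One bond forms, C1-C5, and C1-C2 falls to a single bond. In the product the unpaired electron sits on C2. The drawing shows an attack of a carbon radical on the unsubstituted end of an alkene that bears a carbonyl group.

What could be forecast from these structures alone? The forecaster reasoned that this radical should add to simple alkenes almost without an electronic barrier. The forecaster argued that the ketone should make the polar match imperfect and that this should raise the barrier slightly. The forecaster expected stabilisation of the new radical at C2 to largely offset that penalty. The forecaster assumed that an ordered transition state should lose soft motions of the partners, which should add to the free energy. The forecaster reasoned that a carbon-carbon sigma bond replacing a weaker pi bond should make the step strongly exothermic. The forecaster concluded that so exothermic a step should have an early transition state and a long forming bond.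

How far apart do C1 and C5 stand at the saddle point? The computation shows C1-C5 at 2.55 Å in the transition state, beside a C1-C5 separation of 1.52 Å at the product end of the path. The blind forecast of 2.35 Å for C1-C5 at the saddle ended up 0.20 Å too short. And C1-C2? Its lengths are C1-C2 measuring 1.32 Å at the path's start, C1-C2 measuring 1.33 Å at the saddle point and C1-C2 measuring 1.48 Å at the path's end.

What does the step cost? For the energies, gas-phase free energy (298 K, 1 atm, low modes after Grimme) is meant, counted from the partners' complex. The source of both geometries and energies is a neural network potential, OrbMol v2. The step carries a 3.5 kcal/mol barrier. The blind forecast of 4.0 kcal/mol for the barrier proved 0.5 kcal/mol too high. What remains to be known is the balance of the step, and it closes with a reaction energy of -41.2 kcal/mol from start to end of the path. A single conformer and arrangement of the partners was followed, and a lower one may exist. The potential approximates ωB97M-V/def2-TZVPD.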